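Reading the groups off the drawing: `CC(C)(C)O[C:3]1=[CH:5][C@H:1]([SiH3:6])[CH:4]=[CH:8]1>>CC(C)(C)O[C:3]1=[CH:8][C@@H:4]([SiH3:6])[CH:1]=[CH:5]1` has a silyl group with three hydrogens on C1 and a tert-butoxy group on C3, attached through its oxygen. The step drawn here, read from left to right, is a [1,5]-sigmatropic shift of a silyl group around a cyclopentadiene ring.

Both sides are a five-membered carbon ring with two ring double bonds and one saturated ring carbon. In the reactant, that saturated carbon is C1, which bears Si6 and one hydrogen. The drawing marks it as a stereocentre. Its two ring neighbours are C5 and C4. C5 bears one hydrogen and is doubly bonded to C3, the carbon with the tert-butoxy oxygen. C4 bears one hydrogen and is doubly bonded to C8, which also bears one hydrogen. C8 is singly bonded to C3. Note to self: the diene therefore runs C5, C3, C8, C4, with C3 and C8 as its inner carbons and C1 bridging its two ends.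

Now the bonds. Si6-C1 breaks and Si6-C4 forms. C4 is a direct ring neighbour of C1, so silicon ends up one ring position along. The whole ring system changes with it: C4-C8 drops to a single bond and C3-C5 drops to a single bond, while C1-C5 rises to a double bond and C8-C3 rises to a double bond.

New in the product: C4 is the saturated stereocentre, with Si6 and one hydrogen on it. C1 now bears one hydrogen alone, and the oxygen-bearing C3 has C8 as its double-bond partner.

Electronic energies in the gas phase, barriers from the reactant at its lowest located minimum; both levels on geometries from B3LYP-D3(BJ)/def2-SVP. +1.1 kcal/mol: by so much this step's barrier moves from M06-2X/def2-TZVP, 14.4 kcal/mol, to ωB97M-V/def2-TZVP, 15.5 kcal/mol. The 212 steps of its class computed alike show +1.0 kcal/mol in the median for that change, eight of ten between +0.7 kcal/mol and +1.1 kcal/mol: this step lies at the upper edge of that span. The barrier at M06-2X/def2-TZVP with the class's median added came within 0.3 kcal/mol of the barrier at ωB97M-V/def2-TZVP in eight of ten or more of these steps: allow for as much on a next step of the class. For this step too the sum came within the allowance: 15.4 kcal/mol, 0.1 kcal/mol from its barrier at ωB97M-V/def2-TZVP.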